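Two new bonds have to be made in `CC(=O)[C:3]#[N+:1][N-:8]C.CCC[C:2]#[N:7]>>CCC[c:2]1[n:8](C)[n:1][c:3](C(C)=O)[n:7]1`: C3-N7 and N8-C2. Neither reactant loses an atom, and no bond is broken outright; three existing bonds, N1-N8, C3-N1 and N7-C2, stay between the same atoms and end up as bonds of the product's ring. As drawn, from left to right, this step is a 1,3-dipolar cycloaddition of a nitrile imine to a nitrile. The first reactant, `C[N-:8][N+:1]#[C:3]C(C)=O`, holds the three-atom chain C3, N1, N8. C3 is joined to N1 by a triple bond, N1 carries the formal positive charge, and N8, joined to N1 by a single bond, carries the formal negative charge. C3 bears an acetyl group, which places a carbonyl group directly next to the reacting carbon. N8 bears a methyl group. The other reactant, `CCC[C:2]#[N:7]`, is a nitrile: C2 and N7 are joined by a triple bond, C2 bears a propyl chain, and N7 is the terminal atom, with no substituent. The pairing of the ends is fixed by the labels. C3, the carbon end of the chain, meets N7, the nitrogen end of the nitrile, and N8, the nitrogen end of the chain, meets C2, the nitrile carbon. Each forming bond therefore joins a carbon to a nitrogen. At the saddle point the reacting atoms form a ring of five atoms, running C3, N1, N8, C2, N7 and back to C3. The product, `CCC[c:2]1[n:7][c:3](C(C)=O)[n:1][n:8]1C`, is a triazole with no formal charges as drawn. Its five-membered ring holds three nitrogens and two carbons. The acetyl group stays on C3, the propyl chain on C2 and the methyl group on N8, and N1 and N7 carry no substituent. C3 therefore stands between the two unsubstituted nitrogens, while the propyl and methyl groups sit on neighbouring ring atoms. C3-N1 and N7-C2, triple bonds on the left of the drawing, can each be written as a double bond in the ring. N1-N8 is drawn as a single line on both sides.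
Energies are electronic, at B3LYP-D3(BJ)/def2-SVP in the gas phase, counted from the complex of the two partners; how far a bond has come means the share made of its change in Wiberg bond order between the path's two ends. 12.0 kcal/mol up to the saddle point, -71.2 kcal/mol from end to end of the path. The saddle point in numbers: C3-N7 2.07 Å (bond order 0.28) and N8-C2 2.41 Å (bond order 0.16). At the saddle point the two forming bonds have come 17% of their way on the mean; its class, 47 steps computed alike, has a median of 17%, with eight of ten from 15% to 18%: this step lies at that median. Of these steps the half with a reaction energy of -78.0 kcal/mol or under has its saddle points at a median of 17%, the other half at 17%: within a point of each other: in this class the two halves do not part; this step is of the less downhill half. Three classes computed alike, in the order of their median reaction energies, each with that median and with the median of how far the bonds have come at its saddle points: this step's own class, 47 steps: -78.0 kcal/mol, 17%; 701 steps of the kind a 1,3-dipolar cycloaddition of a nitrile sulfide to an alkene: -34.9 kcal/mol, 27%; 218 steps of the kind a [1,5]-sigmatropic shift of a silyl group around a cyclopentadiene ring: +1.8 kcal/mol, 51%. On a next step of this step's class allow for 2 points to either side of the class's median: eight of ten or more of its steps lie within that. At the more reliable ωB97M-V/def2-TZVP the median reaction energy for the 1,3-dipolar cycloaddition of a nitrile sulfide to an alkene would be about -45 kcal/mol in place of -34.9 kcal/mol.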